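The step is drawn as `C[C:7][Cl:1].C[SiH:3](C)c1cccc(Cl)c1>>C[C@@H:7]([Cl:1])[Si:3](C)(C)c1cccc(Cl)c1`. The step drawn here, read from left to right, is an insertion of a singlet carbene into the Si-H bond of a hydrosilane. The carbene, `C[C:7][Cl:1]`, has a carbon atom C7 that carries two groups, a methyl group and the chlorine atom Cl1, and holds no hydrogen. The hydrosilane, `C[SiH:3](C)c1cccc(Cl)c1`, has a silicon atom Si3 with four substituents: two methyl groups, a phenyl ring with a chlorine atom meta to silicon, and the hydrogen H3. The product, `C[C@@H:7]([Cl:1])[Si:3](C)(C)c1cccc(Cl)c1`, is a single molecule built from all the atoms of both reactants. On the product side there are two new bonds, C7-Si3 and C7-H3, and the Si3-H3 bond is gone. H3 passes from Si3 to C7, and both new bonds end at the carbon that was the carbene centre on the left side. In the product, C7 carries four different substituents: its methyl group, Cl1, the former H3 and the silyl group. The drawing gives this stereocentre one defined configuration. Si3 in the product bears the two methyl groups, the chlorophenyl ring and C7, with carbon in the place that hydrogen held on the left side. Both levels are run on one set of geometries, from B3LYP-D3(BJ)/def2-SVP; electronic energies in the gas phase are used throughout; a reaction energy is the difference between the separate, relaxed molecules of the two sides. This step's reaction energy reads -95.5 kcal/mol at B3LYP-D3(BJ)/def2-SVP and -90.6 kcal/mol at B3LYP-D3(BJ)/def2-TZVP, a shift of +4.9 kcal/mol. In this class, with 39 steps counted, the same change of level shifts the reaction energy by +4.1 kcal/mol in the median, by +3.0 kcal/mol to +4.9 kcal/mol in eight of ten; among those counted, this step lies at the upper end of that span. As to a further step of the class, the estimate of the reaction energy at B3LYP-D3(BJ)/def2-TZVP is the value at B3LYP-D3(BJ)/def2-SVP plus 4.1 kcal/mol; 1.1 kcal/mol is the margin (how far that span reaches from its median); the margin is on the shift between the two levels alone, not on how accurate either level is. Applied to this step, the rule turns -95.5 kcal/mol into -91.4 kcal/mol (plus 4.1 kcal/mol), where B3LYP-D3(BJ)/def2-TZVP gives -90.6 kcal/mol, 0.8 kcal/mol away, inside the margin.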